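Every bond stays in place on both sides of the step, and start and end carry one drawing. I have case A, `c1(OC)cc(OC)cc(Br)c1Nc1nc(C)[n:3][c:8](-[c:4]2[cH:9]ccc[c:6]2[C:7]([F:1])(F)F)[c:2]1[NH2:10]`, and case B, `[n:11]1([c:17]2[n:18]c(nc(c2n[n:19]1)N(CC)CCCC)C)-[c:15]1[c:16](C(F)(F)[F:12])cc(N(C)C)c[cH:14]1`. The step, each time, is a turn about the bond that joins two aromatic rings, through the plane. I name my tools before I go on. The source of energies and geometries is the neural network potential OrbMol v2. I read the drawings first. Both axes end on a benzene ring, and in both that ring holds a trifluoromethyl group beside the axis. The partner ring differs. In case A it is a pyrimidine, joined through carbon C8. In case B it is a triazole fused to a pyrimidine, joined through nitrogen N11. That gives a carbon-carbon axis in one and a nitrogen-carbon axis in the other.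

I start with case A. Next to the axis of case A, C2 bears an amino group, N3 is bare, C6 bears a trifluoromethyl group and C9 bears a hydrogen. The benzene ring must carry its trifluoromethyl group past one edge of the partner and its hydrogen past the other. At the transition state C6 of case A faces N3 and C9 faces C2. At the start the twist of one ring against the other of case A is about 80°, at the transition state 7°, at the end about 65°. At the saddle point the dihedral angle C6-C4-C8-C2 of case A comes to 174°. C7 holds the fluorines, F1 among them, and H10 sits on the amino nitrogen at C2. Which contacts come up on the way through? Where C6 of case A passes N3, the nearest approach is F1···N3 at 2.60 Å, and where C9 of case A passes C2, the nearest approach is H9···H10 at 1.86 Å. A turn about C6-C7 of case A comes with the motion. I check the bond itself and the angle beside it. C4-C8 of case A reads 1.50 Å in the transition state, against 1.50 Å at the start and 1.49 Å at the end, and the angle C9-C4-C8 of case A reads 120° in the transition structure, against 118° at the start and 118° at the end.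

I run the same walk on case B. Around N11-C15 of case B, C17 belongs to a fused ring, N19 is bare, C16 bears a trifluoromethyl group and C14 bears a hydrogen. The fused ring puts N18 on C17, and the triazole puts N19 on N11. In the flat form of case B C17 lines up with C14, and N19 with C16. The twist of one ring against the other of case B reads 1° at the saddle, against about 90° at the start and about 70° at the end. At the transition state the torsion C17-N11-C15-C16 of case B comes to 179°. Where C17 of case B passes C14, the nearest approach is N18···H14 at 2.12 Å. On the edge where N19 of case B faces C16, the closest contact at the transition state is N19···F12 at 2.68 Å. At the start N11-C15 of case B is 1.42 Å, at the transition state 1.43 Å, at the end 1.42 Å, and the angle N11-C15-C14 of case B reads 117° at the saddle, against 119° at the start and 119° at the end.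

How high does each climb go? Gas-phase electronic energy is meant, measured from the starting minimum. I write down a barrier of 13.5 kcal/mol for case A and a 5.8 kcal/mol barrier for case B. One starting conformer of each molecule was followed. I compare the end with the start in each. End minus start of case A is 0.8 kcal/mol, too little to call one the lower. The end minus the start of case B comes to 0.1 kcal/mol, and the two count as level. Now I set the tops side by side. From case B to case A the barrier goes up by 7.7 kcal/mol. I look again at the partner rings, a pyrimidine against a fused triazole. These are different molecules, so a gap in barrier need not come from the axis alone. I note what my energies stand in for. The potential aims to copy ωB97M-V in def2-TZVPD. A last line closes my notes. Each molecule has a single located transition state here, and others may exist.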